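In the step `N#C[C:7]1=[C:1](c2ccco2)[C@H:3]2O[C@@H:5]1[CH:6]=[CH:8]2>>N#C[C:7]#[C:1]c1ccco1.o1[cH:3][cH:8][cH:6][cH:5]1`, what becomes of the bonds between the reacting atoms?

C3-C1 and C5-C7 have to break, and every pair of atoms bonded on the product side is already bonded in the reactant, so the step makes no bond between atoms that were apart. The step drawn here, read from left to right, is a retro-Diels-Alder loss of an alkyne from a 7-oxanorbornadiene to a furan.

The reactant `N#C[C:7]1=[C:1](c2ccco2)[C@@H:3]2[CH:8]=[CH:6][C@H:5]1O2` is a bicycle: a six-membered carbon ring spanned by one oxygen bridge. The two bridgehead carbons are C3 and C5, each carrying one hydrogen, and these are the atoms that part from C1 and C7. C1 and C7 are joined by a double bond. C1 carries a furan ring, attached through a carbon next to that ring's oxygen, and C7 carries the cyano group.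

The product side holds two molecules. One is the alkyne `N#C[C:7]#[C:1]c1ccco1`, with C7-C1 as its triple bond. The other is `[cH:6]1[cH:8][cH:3]o[cH:5]1`, unsubstituted furan, whose ring is built from the former oxygen bridge and C3, C8, C6 and C5. In that ring C3-C8 rises to a double bond, C6-C5 rises to a double bond, and C8-C6 drops to a single bond.

Both reaction energies are taken between the separate, relaxed molecules of the two sides, the reactant side's energy being taken off the product side's; in this class one molecule becomes two; a single level serves throughout, B3LYP-D3(BJ)/def2-SVP in the gas phase, for geometries and harmonic frequencies too. In electronic energy the reaction energy is 17.2 kcal/mol, with zero-point energy 14.2 kcal/mol: this step's correction comes to -3.0 kcal/mol. The correction is a change in zero-point energy, the energy that every vibration keeps even at absolute zero: where one molecule splits, some of its vibrations turn into translation and rotation of the two parts, which takes from the product side's zero-point energy. For the 8,144 computed steps of whatever class in which one molecule becomes two, the largest with 24 non-hydrogen atoms, around a median of -3.8 kcal/mol, four in five of the corrections lie from -5.0 kcal/mol to -2.4 kcal/mol; for any such step of a class not counted here: take 3.8 kcal/mol off its electronic reaction energy; margin 1.4 kcal/mol. -3.8 kcal/mol is the median correction of 242 counted steps of this one class; four in five of them lie from -4.4 kcal/mol to -3.0 kcal/mol; this step lies at the upper end of that range. The reaction energy with zero-point energy of a further step of this class is estimated by its electronic reaction energy less 3.8 kcal/mol, the margin being 0.8 kcal/mol, that range's farthest reach from its median; a margin here is on the correction alone, not on the reaction energy's own accuracy. The coarser rule, worked on this step, gives 13.4 kcal/mol where the calculation has 14.2 kcal/mol: 0.8 kcal/mol apart, inside the coarser rule's margin of 1.4 kcal/mol. Worked with the class's median, 17.2 kcal/mol less 3.8 kcal/mol comes to 13.4 kcal/mol, 0.8 kcal/mol from the computed 14.2 kcal/mol, inside the class's margin of 0.8 kcal/mol; the two estimates are equally close.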